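What the forecaster could see was the drawing of the step, the bonds that change, the level and the medium; what it could not see was any number from the calculation. A bench chemist starts from the same drawing. The step as drawn is `Br[C:1]([CH:9]=[CH2:2])=[CH2:4].C/[N:6]=[CH:5]/c1ccncc1>>C[N:6]1[CH2:4][C:1](Br)=[CH:9][CH2:2][C@@H:5]1c1ccncc1`. The step drawn here, read from left to right, is a hetero-Diels-Alder reaction of a diene with a heterodienophile. Of the two molecules, partner A is `[CH2:2]=[CH:9][C:1](=[CH2:4])Br`, which bears C1, C2, C4 and C9, and partner B is `C/[N:6]=[CH:5]/c1ccncc1`, which bears C5 and N6.

Reading the drawing takes a minute. Partner A has four carbons in a row, C4, C1, C9 and C2, with the bromine on C1, one of the two inner carbons. Partner B has its carbon-nitrogen double bond between C5 and N6, with the pyridine ring on C5 and a methyl group on N6. The two ends of partner A meet the two ends of that double bond: C2-C5 forms and C4-N6 forms. A six-membered ring closes through N6, C4, C1, C9, C2 and C5, and the bromine stays on C1. C9-C1 rises to a double bond. C2-C9 drops to a single bond, C1-C4 drops to a single bond, and C5-N6 drops to a single bond.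

The forecaster reasoned that electrons would flow from partner A into partner B. It reasoned that the pyridine ring would pull density out of partner B and put the biggest lobe of the empty orbital on C5. It expected N6 with its lone pair to be the more electron-rich end, and it expected the new bond at N6 to trail. The forecaster pictured C2-C5 as the tight bond at the transition state and C4-N6 as a long contact. The forecaster argued that partner B would be a poor dienophile next to an activated alkene. It reasoned that uniting two molecules would add an entropic penalty to the free energy. Those two costs were expected to set the barrier. The forecaster concluded that one tight bond and one long bond would make a central transition state, roughly midway along the path.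

Now the calculation, beginning with the two new bonds. The optimised transition state has C2-C5 at 2.43 Å at the transition state. The forecast of 2.15 Å for C2-C5 turned out 0.28 Å too short. The product has C2-C5 at 1.54 Å at the product end of the path. For the carbon-nitrogen bond, the optimised transition state has C4-N6 at 1.90 Å at the transition state. The forecast of 2.60 Å for C4-N6 turned out 0.70 Å too long. The product has C4-N6 at 1.46 Å at the product end of the path.

Lengths alone do not tell a chemist how much bonding is there, and bond orders are the next thing to read. Charges are IAO charges and bond orders are Wiberg bond orders in the IAO basis, at B3LYP-D3(BJ)/def2-SVP. The two new bonds come in as C2-C5 with a bond order of 0.26 at the transition state and C4-N6 with a bond order of 0.53. Within partner A the calculation has C9-C1 with a bond order of 1.38, C2-C9 with a bond order of 1.53 and C1-C4 with a bond order of 1.36. In partner B the computed structure has C5-N6 with a bond order of 1.49.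

How far along is the structure as a whole? C2-C5 has made 27% of its change in bond order, and C4-N6 has made 52% of its change in bond order. On average the two forming bonds stand at 39% of their change in bond order. The blind forecast that the transition state would be central does not hold: this is an early transition state. Along the path the bonds change in one stage. Along the path C4-N6 changes before C2-C5, with a synchronicity of 0.67 at the transition state. The blind forecast that the new bond at N6 would trail does not hold.

That leaves the energy of the climb. Unless something else is named, an energy here is a free energy (low modes after Grimme, 1 M) at ωB97M-V/def2-TZVP on geometries from B3LYP-D3(BJ)/def2-SVP in the gas phase and a barrier is counted from the separated molecules. The path computed for this step runs through the endo saddle point, though the exo one is lower in energy. The cost of bending the two partners comes into view through one balance sheet: the 25.2 kcal/mol of electronic energy to distort partner A, the 7.2 kcal/mol of electronic energy to distort partner B and the electronic interaction energy of -14.1 kcal/mol between them add up to the barrier of 18.3 kcal/mol in electronic energy above the separated molecules at B3LYP-D3(BJ)/def2-SVP in the gas phase. A check on the medium is worth a line. Going from the gas phase to the SMD (solvation model based on density) continuum model of acetonitrile at B3LYP-D3(BJ)/def2-SVP, in electronic energy, moves the barrier, counted from the separated molecules, by 0.8 kcal/mol: the two values count as about the same. Over the whole step the calculation has a reaction energy that comes to -15.9 kcal/mol in free energy (low modes after Grimme, 1 M) between the separate, relaxed molecules of the two sides at ωB97M-V/def2-TZVP//B3LYP-D3(BJ)/def2-SVP in the gas phase.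

Last comes the height of the climb in free energy. Keeping the structures of the saddle point and of the minima on both sides as B3LYP-D3(BJ)/def2-SVP gave them, the barrier in free energy (low modes after Grimme, 1 M) above the separated molecules in the gas phase is 32.5 kcal/mol at B3LYP-D3(BJ)/def2-SVP, 38.5 kcal/mol at M06-2X/def2-TZVP, 30.4 kcal/mol at PBE0-D3(BJ)/def2-SVP, 33.7 kcal/mol at PBE0-D3(BJ)/def2-TZVP and 39.3 kcal/mol at ωB97M-V/def2-TZVP. The blind forecast of 27.0 kcal/mol for the barrier in free energy (low modes after Grimme, 1 M) above the separated molecules at ωB97M-V/def2-TZVP//B3LYP-D3(BJ)/def2-SVP in the gas phase turned out 12.3 kcal/mol too low.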